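Look first at what sits on the reacting carbons in `C[N+:5](C)([O-:7])[CH:6]1CC(C(F)F)(C(F)F)[CH2:2]1>>C[N:5](C)[OH:7].FC(F)C1(C(F)F)C[CH:6]=[CH:2]1`. The ring is a cyclobutane, with four carbons. C6 carries N5, a positively charged nitrogen with two methyl groups and the negatively charged oxygen O7. C2 is the ring neighbour of C6 and carries H2. The ring carbon on the other side of C2 holds two difluoromethyl groups. Comparing the two sides of the drawing, H2-O7 forms, H2-C2 breaks and C6-N5 breaks, while C2-C6 rises to a double bond. The products are a hydroxylamine and a cyclobutene.

As drawn, from left to right, this step is a Cope elimination.

From these structures one would expect a single cyclic transfer, with O7 reaching for H2 on the same face of the ring. The forecaster reasoned that the small ring would hold the nitrogen group and H2 close, ready for that transfer. It reasoned that this arrangement would favour the cyclic transition state. The forecaster judged that the cyclobutene would carry an energy penalty against the cyclobutane. It reasoned that this penalty would offset some of what two neutral products should give back. The forecaster concluded that the reaction would end slightly below its start.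

How high is the climb? Unless something else is named, an energy here is an electronic energy at ωB97M-V/def2-TZVP on geometries from B3LYP-D3(BJ)/def2-SVP in the gas phase and a barrier is counted from the reactant at its lowest located minimum. For this saddle point the calculation gives a 32.3 kcal/mol barrier at ωB97M-V/def2-TZVP//B3LYP-D3(BJ)/def2-SVP in the gas phase, in electronic energy, above the reactant at its lowest located minimum. On the height of that climb, the blind forecast of 28.0 kcal/mol for the barrier in electronic energy above the reactant at its lowest located minimum at ωB97M-V/def2-TZVP//B3LYP-D3(BJ)/def2-SVP in the gas phase was 4.3 kcal/mol too low.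

The same saddle point can be quoted in other kinds of energy. With zero-point energy the figure is a 27.8 kcal/mol barrier at ωB97M-V/def2-TZVP//B3LYP-D3(BJ)/def2-SVP in the gas phase, in electronic energy with zero-point energy, above the reactant at its lowest located minimum.

The enthalpy of activation is the heat taken up at constant pressure on the way from reactant to saddle point. Here that quantity appears as a 27.9 kcal/mol barrier at ωB97M-V/def2-TZVP//B3LYP-D3(BJ)/def2-SVP in the gas phase, in enthalpy, above the reactant at its lowest located minimum.

Free energy comes next, with a 27.9 kcal/mol barrier at ωB97M-V/def2-TZVP//B3LYP-D3(BJ)/def2-SVP in the gas phase, in free energy (harmonic, 1 atm), above the reactant at its lowest located minimum. The treatment of the low modes gives a 27.8 kcal/mol barrier at ωB97M-V/def2-TZVP//B3LYP-D3(BJ)/def2-SVP in the gas phase, in free energy (low modes after Grimme, 1 atm), above the reactant at its lowest located minimum. The change of standard state brings a 27.9 kcal/mol barrier at ωB97M-V/def2-TZVP//B3LYP-D3(BJ)/def2-SVP in the gas phase, in free energy (harmonic, 1 M), above the reactant at its lowest located minimum and a 27.8 kcal/mol barrier at ωB97M-V/def2-TZVP//B3LYP-D3(BJ)/def2-SVP in the gas phase, in free energy (low modes after Grimme, 1 M), above the reactant at its lowest located minimum.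

Where does the count begin? The path offers a second starting point, and from it the figure is a 31.1 kcal/mol barrier at ωB97M-V/def2-TZVP//B3LYP-D3(BJ)/def2-SVP in the gas phase, in electronic energy, above the minimum at the reactant end of the path.

Now to where the step leads. The path ends on an 11.5 kcal/mol reaction energy at ωB97M-V/def2-TZVP//B3LYP-D3(BJ)/def2-SVP in the gas phase, in electronic energy, between the minima at the two ends of the path. The same ends show an 8.4 kcal/mol reaction energy at B3LYP-D3(BJ)/def2-SVP in the gas phase, in electronic energy, between the minima at the two ends of the path. Separation brings an 18.1 kcal/mol reaction energy at ωB97M-V/def2-TZVP//B3LYP-D3(BJ)/def2-SVP in the gas phase, in electronic energy, between the separate, relaxed molecules of the two sides. The blind forecast of -4.0 kcal/mol for the reaction energy in electronic energy between the separate, relaxed molecules of the two sides at ωB97M-V/def2-TZVP//B3LYP-D3(BJ)/def2-SVP in the gas phase was 22.1 kcal/mol too low.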